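`[CH2:4]=[N+:2]=[N-:6].O=[N+]([O-])/[CH:5]=[CH:3]/C1CC1>>O=[N+]([O-])[C@H:5]1[CH2:4][N:2]=[N:6][C@@H:3]1C1CC1`

`[CH2:4]=[N+:2]=[N-:6].CC/[CH:3]=[CH:5]/[N+](=O)[O-]>>CC[C@H:3]1[N:6]=[N:2][CH2:4][C@@H:5]1[N+](=O)[O-]`

Read from left to right, both reactions drawn here are of one class: each is a 1,3-dipolar cycloaddition of a diazo compound to an alkene.

Both reactions share one partner, diazomethane, a chain of three atoms: the methylene carbon C4, the inner nitrogen N2 with a formal positive charge, and the terminal nitrogen N6 with a formal negative charge. The second partner in each case is an alkene with a double bond between C5 and C3, and C5 carries a nitro group in both. In both reactions two bonds form: C4-C5 joins the methylene carbon to the nitro-bearing carbon, and N6-C3 joins the terminal nitrogen to the other alkene carbon. C5-C3 drops to a single bond, and C4-N2 drops to a single bond. No atom leaves, so every atom of the two partners ends up in the product. The one group that is changed sits directly on C3, an atom that gains a bond: the cyclopropyl member has a three-membered carbon ring there, attached through one of its ring carbons, and the ethyl member has a two-carbon chain. Each product is a neutral five-membered ring of C4, N2, N6, C3 and C5, with a nitrogen-nitrogen double bond in the ring, the nitro group on C5 and the varied group on C3.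

One set of geometries, from B3LYP-D3(BJ)/def2-SVP, serves both kinds of energy, and the harmonic frequencies come from there too; the zero of both barriers is the separated molecules; at 1.0 kcal/mol or less a gap counts as too close to call; the level B3LYP-D3(BJ)/def2-SVP and the gas phase apply to every barrier here; a free energy here means 298.15 K and an ideal gas at 1 atm for every molecule; the free energy, unlike the electronic energy, counts that two separate molecules give up free motion to reach one saddle point.

For the cyclopropyl member the barrier in electronic energy is 10.7 kcal/mol, for the ethyl member it is 9.6 kcal/mol, a gap of 1.1 kcal/mol with the ethyl member as the lower.

In free energy, the cyclopropyl member has a barrier of 24.4 kcal/mol and the ethyl member one of 23.2 kcal/mol; between the two lies a gap of 1.2 kcal/mol, the ethyl member being the lower.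

The barriers move by +13.7 kcal/mol for the cyclopropyl member and by +13.6 kcal/mol for the ethyl member between electronic energy and free energy; the ethyl member's barrier less the cyclopropyl member's makes a gap of -1.1 kcal/mol before the change and of -1.2 kcal/mol after, a move of 0.1 kcal/mol.

Across 124 counted pairs of 143 reactions in this class, the same change of the kind of energy moves a barrier by 13.7 kcal/mol in the median and a pair's gap by 0.5 kcal/mol, sizes without sign; eight of ten gaps move by 1.0 kcal/mol or less; among the 103 pairs with a called gap in electronic energy the order is the same in free energy for 100, the other way round for none and too close to call for 3; the count takes in this pair too.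

If a further pair of this class is in question, the gap in electronic energy stands for the gap in free energy, give or take 1.0 kcal/mol in eight cases of ten; a barrier by itself moves by 13.7 kcal/mol in the median, at least twice as far as a gap (0.5 kcal/mol); these numbers are on the change of the kind of energy alone, not on how true the harmonic treatment is.

This pair's own move of the gap, 0.1 kcal/mol, lies within the 1.0 kcal/mol that covers eight cases of ten; the pair's order holds: the ethyl member has the lower barrier in electronic energy and in free energy.

How often such an estimate holds was counted on some computed cases of the class; for further cases it may hold less often.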